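How far along its path does the saddle point of the step `C[Si](C)(C)C[C:2]1=[CH:1][C@@H:7](C)[C:8](=[O:9])[CH2:5]1>>C[Si](C)(C)C[C:2](/[CH:1]=[CH:7]/C)=[CH2:5].[C-:8]#[O+:9]` lie, and where does that place it among the steps of its class?

Start at the reactant end of the path, before any bond has started to change. The molecule there is `C[Si](C)(C)C[C:2]1=[CH:1][C@@H:7](C)[C:8](=[O:9])[CH2:5]1`, a ketone with a ring of five carbon atoms, which run in the order C8, C7, C1, C2, C5 and back to C8. C8 is the carbonyl carbon and holds O9 by a double bond. Its two ring neighbours are C7 and C5. C7 is a stereocentre that bears a methyl group and a hydrogen, and C5 is a methylene group. C1 and C2 share the ring double bond. C1 bears one hydrogen, and C2 bears a trimethylsilylmethyl group, so a methylene carbon stands between C2 and the silicon atom with its three methyl groups. At the other end of the path stand the diene `C=C(/C=C/C)C[Si](C)(C)C` and carbon monoxide, `[C-]#[O+]`. As drawn, from left to right, this step is a cheletropic loss of carbon monoxide from a cyclic ketone to a diene.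

Two bonds break, C7-C8 and C5-C8, and no new bond forms between separate atoms. Both breaking bonds end at C8, so C8 leaves the ring with O9, and the four carbons C7, C1, C2 and C5 remain as an open chain. Within that chain the bonding shifts. C7-C1 rises to a double bond. C2-C5 rises to a double bond. C1-C2 drops to a single bond. C8-O9, a double bond in the ketone, is drawn as a triple bond in carbon monoxide, with a formal negative charge on C8 and a formal positive charge on O9. In the diene C5 is a methylene end, and C2 still bears the trimethylsilylmethyl group. C1 still bears its hydrogen, and C7, no longer a stereocentre, is the other end of the diene, with its methyl group and hydrogen. The double bond between C1 and C7 is drawn trans. The two breaking bonds differ as drawn: C7-C8 ends at a carbon bearing a methyl group, and C5-C8 ends at a methylene carbon. The bonds to silicon are the same on both sides of the reaction.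

Counted from the minimum at the reactant end of the path, the energies are electronic, at B3LYP-D3(BJ)/def2-SVP in the gas phase; how far a bond has come is measured by the share made of its change in Wiberg bond order from end to end of the path. 50.6 kcal/mol is the barrier, +27.5 kcal/mol the reaction energy. The saddle point has C7-C8 at 2.14 Å (bond order 0.39) and C5-C8 at 2.09 Å (bond order 0.43). The 333 steps of its class, computed alike, have a median of 58% for how far the two breaking bonds have come at the saddle point, and eight of ten lie between 56% and 60%; here it is 57% on the mean: this step lies at the lower edge of that span, within a point of its end. Up to a reaction energy of +28.4 kcal/mol, their median, these steps make up the less uphill half, with saddle points at a median of 57%; the other half at 58%: within a point of each other: in this class the two halves do not part; this step is of the less uphill half. The 87 classes computed alike, cut in three by their median reaction energies: in the most downhill third (-107.9 kcal/mol to -31.5 kcal/mol) the classes' saddle points lie at a median of 27%, in the middle third at 39%, in the third at the uphill end (-9.5 kcal/mol to +39.7 kcal/mol) at 51%; this step's class, at +28.4 kcal/mol, is of the last third; for related steps textbooks know this direction, the more downhill the earlier the saddle point, as the Hammond postulate. Within 2 points of the median of this step's class: there lie eight of ten or more of its steps, and so much a next step of the class has to allow for.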